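`COC(OC)[C:4](=[O:5])[N:1](C)[SiH:8](C)C>>COC(OC)/[C:4]([O:5][SiH:8](C)C)=[N:1]\C`

`C[N:1]([CH:4]=[O:5])[SiH:8](C)C>>C/[N:1]=[CH:4]/[O:5][SiH:8](C)C`

The two reactions shown share their class: either one, taken from left to right as drawn, is a 1,3-shift of a silyl group from nitrogen to oxygen.

The dimethoxymethyl member and the hydrogen member share the same four reacting atoms: N1, C4, O5 and Si8. On the left-hand side of each, one neutral molecule has C4 as a carbonyl carbon, doubly bonded to O5 and singly bonded to N1. N1 also bears a methyl group and the dimethylsilyl group, attached through Si8, which carries two methyl groups and one hydrogen atom. The right-hand side of each is again one neutral molecule, an isomer of the left-hand side. It has a new Si8-O5 bond, and the Si8-N1 bond is lost. N1-C4 rises to a double bond, and C4-O5 drops to a single bond. The one group that is changed stands on C4, an atom whose bonds change, on both sides of both reactions. In the dimethoxymethyl member, C4 bears a carbon atom carrying one hydrogen atom and two methoxy groups; the oxygen atoms of these methoxy groups are further off, two bonds from C4. In the hydrogen member, C4 bears a hydrogen atom in that position.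

What is compared throughout is the reaction energy at B3LYP-D3(BJ)/def2-SVP in the gas phase; a reaction energy is, for both members, the difference between the reactant and the product, each at its lowest located minimum, left-hand side subtracted from right-hand side; a difference of 1.0 kcal/mol or less is too close to call; above that, the lower reaction energy is the more negative or less positive one; neither kind of energy has structures of its own: structures and harmonic frequencies are those of B3LYP-D3(BJ)/def2-SVP; the zero-point-corrected energy of a molecule is its electronic energy together with what its harmonic vibrations hold at absolute zero.

For the reaction energy in electronic energy the calculation returns 6.4 kcal/mol for the dimethoxymethyl member and 4.7 kcal/mol for the hydrogen member; the hydrogen member's reaction energy is the lower of the two, by 1.7 kcal/mol.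

In the zero-point-corrected energy the dimethoxymethyl member shows a reaction energy of 5.7 kcal/mol, the hydrogen member one of 4.6 kcal/mol: the hydrogen member is lower in reaction energy by 1.1 kcal/mol.

The difference, the hydrogen member's reaction energy less the dimethoxymethyl member's, is itself a reaction energy: that of a formal exchange, the hydrogen member's reaction run forwards and the dimethoxymethyl member's run backwards.

As the kind of energy changes, the dimethoxymethyl member's reaction energy shifts by -0.7 kcal/mol, the hydrogen member's by -0.1 kcal/mol: the difference goes from -1.7 kcal/mol to -1.1 kcal/mol, a change of 0.6 kcal/mol.

For this class the count runs over 216 pairs, which draw on 160 reactions: 0.2 kcal/mol is the median size of a difference's change, 0.4 kcal/mol that of a reaction energy's shift; in eight pairs out of ten the change is 0.3 kcal/mol or less; a lower member can be named in electronic energy in 95 pairs: in the zero-point-corrected energy the same member is lower in 87, the other in none, and the call is too close in 8; this pair is part of that count.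

In the case of one more pair from this class, no correction is applied: the difference in electronic energy is taken over in the zero-point-corrected energy, and eight times out of ten that misses by 0.3 kcal/mol or less; the ranking is kept in 87 of 95 ranked pairs; one reaction energy alone shifts by 0.4 kcal/mol in the median, at least double the 0.2 kcal/mol of a difference; what is measured is the change of the kind of energy, not the error of the harmonic treatment.

Carried over unchanged, this pair's difference would be off by 0.6 kcal/mol, outside the 0.3 kcal/mol allowed; the hydrogen member stays the lower member, in electronic energy and in the zero-point-corrected energy.

How often such an estimate holds was counted on some computed cases of the class; for further cases it may hold less often.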